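What is the barrier of the step `COC(=O)[C:9]1=[CH:1][C:2](=O)[CH2:3]1>>COC(=O)[C:9]([CH:1]=[C:2]=O)=[CH2:3]`, when one saddle point can be quoted as several different numbers?

The reactant is a four-membered ring. C9 carries the ester group and is double-bonded to C1, which bears one hydrogen and is joined to the carbonyl carbon C2; C3 is the methylene that links C2 back to C9. On the way to the product, C2-C3 breaks, C1-C9 drops to a single bond, C2-C1 rises to a double bond, and C9-C3 rises to a double bond. As drawn, from left to right, this step is an electrocyclic ring opening of a cyclobutenone to a vinylketene.

How high does the saddle point stand above the reactant? How far does that figure move with the kind of energy, with the level of theory and with the medium?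

For the reference value, what follows is electronic energy at ωB97M-V/def2-TZVP on geometries from B3LYP-D3(BJ)/def2-SVP in the gas phase, with each barrier counted from the reactant at its lowest located minimum, wherever nothing else is named. The step faces a barrier that comes to 28.0 kcal/mol in electronic energy above the reactant at its lowest located minimum at ωB97M-V/def2-TZVP//B3LYP-D3(BJ)/def2-SVP in the gas phase.

The kinds of energy come next. With zero-point energy included, the step has a barrier that comes to 26.3 kcal/mol in electronic energy with zero-point energy above the reactant at its lowest located minimum at ωB97M-V/def2-TZVP//B3LYP-D3(BJ)/def2-SVP in the gas phase. Enthalpy gives a barrier that comes to 26.3 kcal/mol in enthalpy above the reactant at its lowest located minimum at ωB97M-V/def2-TZVP//B3LYP-D3(BJ)/def2-SVP in the gas phase. The free energy of activation is the free energy of the saddle point minus that of the reactant at its lowest located minimum. For free energy, the harmonic treatment yields a barrier that comes to 26.4 kcal/mol in free energy (harmonic, 1 atm) above the reactant at its lowest located minimum at ωB97M-V/def2-TZVP//B3LYP-D3(BJ)/def2-SVP in the gas phase. With the low modes treated apart, the calculation arrives at a barrier that comes to 26.3 kcal/mol in free energy (low modes after Grimme, 1 atm) above the reactant at its lowest located minimum at ωB97M-V/def2-TZVP//B3LYP-D3(BJ)/def2-SVP in the gas phase. The standard state remains, and the harmonic treatment has a barrier that comes to 26.4 kcal/mol in free energy (harmonic, 1 M) above the reactant at its lowest located minimum at ωB97M-V/def2-TZVP//B3LYP-D3(BJ)/def2-SVP in the gas phase. With the low modes treated apart again, the step has a barrier that comes to 26.3 kcal/mol in free energy (low modes after Grimme, 1 M) above the reactant at its lowest located minimum at ωB97M-V/def2-TZVP//B3LYP-D3(BJ)/def2-SVP in the gas phase.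

The level of theory is the next variable. Keeping the structures of the saddle point and of the minima on both sides as B3LYP-D3(BJ)/def2-SVP gave them, the barrier in electronic energy above the reactant at its lowest located minimum in the gas phase is 25.0 kcal/mol at B3LYP-D3(BJ)/def2-SVP, 27.8 kcal/mol at PBE0-D3(BJ)/def2-SVP, 29.9 kcal/mol at ωB97X-D/def2-SVP and 28.0 kcal/mol at ωB97M-V/def2-TZVP. Set against the geometry's own level, in electronic energy in the gas phase, the change from B3LYP-D3(BJ)/def2-SVP to PBE0-D3(BJ)/def2-SVP//B3LYP-D3(BJ)/def2-SVP raises the barrier, counted from the reactant at its lowest located minimum, by 2.8 kcal/mol. In the same comparison, in electronic energy in the gas phase, the change from B3LYP-D3(BJ)/def2-SVP to ωB97X-D/def2-SVP//B3LYP-D3(BJ)/def2-SVP raises the barrier, counted from the reactant at its lowest located minimum, by 4.9 kcal/mol.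

Last comes the surrounding medium, with four continuum treatments. The barrier, counted from the reactant at its lowest located minimum, rises by 1.3 kcal/mol on the way from the gas phase into a conductor-like polarizable continuum model of acetonitrile, at B3LYP-D3(BJ)/def2-SVP, in electronic energy. For the other model of that solvent, the barrier, counted from the reactant at its lowest located minimum, rises by 2.2 kcal/mol on the way from the gas phase into the SMD (solvation model based on density) continuum model of acetonitrile, at B3LYP-D3(BJ)/def2-SVP, in electronic energy. For the second solvent, the barrier, counted from the reactant at its lowest located minimum, moves by 0.7 kcal/mol on the way from the gas phase into a conductor-like polarizable continuum model of toluene, at B3LYP-D3(BJ)/def2-SVP, in electronic energy: the two values count as about the same. With that solvent's other model, the barrier, counted from the reactant at its lowest located minimum, rises by 1.8 kcal/mol on the way from the gas phase into the SMD (solvation model based on density) continuum model of toluene, at B3LYP-D3(BJ)/def2-SVP, in electronic energy.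

The step has a -5.9 kcal/mol reaction energy in electronic energy between the minima at the two ends of the path at B3LYP-D3(BJ)/def2-SVP in the gas phase. It ends with a -3.3 kcal/mol reaction energy in electronic energy between the minima at the two ends of the path at ωB97M-V/def2-TZVP//B3LYP-D3(BJ)/def2-SVP in the gas phase.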